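Note to self, drawing before energies: `COc1cccc([C@H:3]2O[CH2:1][CH:2]=[CH:7]2)c1>>COc1cccc(-[c:3]2o[cH:1][cH:2][cH:7]2)c1.[H][H]`.

C3 carries the methoxy-substituted phenyl ring, the hydrogen H3 and the ring oxygen, and its other ring neighbour is C7. C1 is the other carbon on that oxygen. It carries H1 plus a second hydrogen, and its other ring neighbour is C2. C7 and C2 share the one double bond of the ring of five atoms. The methoxy group stands meta to the phenyl carbon joined to C3. So the two hydrogens that leave sit on the two carbons flanking the ring oxygen: one on the carbon with the phenyl ring, one on the methylene end.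

Reading across the arrow: C3-H3 and C1-H1 break, H3-H1 forms, C3-C7 and C2-C1 gain double-bond character, and C7-C2 drops to a single bond. As drawn, from left to right, this step is a loss of dihydrogen from a five-membered ring (a 1,4-elimination across the ring).

The saddle point and the minima on both sides were optimised at B3LYP-D3(BJ)/def2-SVP. Every other level in these notes is a single point on those geometries. How high is the barrier for this step? How far does the number differ from level to level? And what separates the two sides of the reaction?

Convention for these notes: unless something else is named, an energy here is an electronic energy at B3LYP-D3(BJ)/def2-SVP in the gas phase, and a barrier is counted from the reactant at its lowest located minimum.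

Shifts come first, one level at a time. To begin with, in electronic energy in the gas phase, the change from B3LYP-D3(BJ)/def2-SVP to B3LYP-D3(BJ)/6-31G(d)//B3LYP-D3(BJ)/def2-SVP raises the barrier, counted from the reactant at its lowest located minimum, by 3.1 kcal/mol. Next, in electronic energy in the gas phase, the change from B3LYP-D3(BJ)/def2-SVP to M06-2X/6-31G(d)//B3LYP-D3(BJ)/def2-SVP raises the barrier, counted from the reactant at its lowest located minimum, by 5.2 kcal/mol. Then, in electronic energy in the gas phase, the change from B3LYP-D3(BJ)/def2-SVP to PBE0-D3(BJ)/def2-SVP//B3LYP-D3(BJ)/def2-SVP lowers the barrier, counted from the reactant at its lowest located minimum, by 1.1 kcal/mol. The entry after that: in electronic energy in the gas phase, the change from B3LYP-D3(BJ)/def2-SVP to PBE0-D3(BJ)/def2-TZVP//B3LYP-D3(BJ)/def2-SVP moves the barrier, counted from the reactant at its lowest located minimum, by 0.4 kcal/mol, which counts as about the same. Last in the row, in electronic energy in the gas phase, the change from B3LYP-D3(BJ)/def2-SVP to ωB97X-D/6-311+G(d,p)//B3LYP-D3(BJ)/def2-SVP raises the barrier, counted from the reactant at its lowest located minimum, by 5.1 kcal/mol.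

Now the barriers themselves, in that same order of levels, with the geometry's own level at the head. With the saddle point and the minima on both sides kept as optimised at B3LYP-D3(BJ)/def2-SVP, the barrier in electronic energy above the reactant at its lowest located minimum in the gas phase comes to 48.7 kcal/mol at B3LYP-D3(BJ)/def2-SVP, 51.8 kcal/mol at B3LYP-D3(BJ)/6-31G(d), 53.9 kcal/mol at M06-2X/6-31G(d), 47.6 kcal/mol at PBE0-D3(BJ)/def2-SVP, 48.2 kcal/mol at PBE0-D3(BJ)/def2-TZVP and 53.7 kcal/mol at ωB97X-D/6-311+G(d,p).

The other question is the gap between `COc1cccc([C@@H]2C=CCO2)c1` on one side and `COc1cccc(-c2ccco2)c1` with `[H][H]` on the other. The calculation places the two sides at a reaction energy of 7.2 kcal/mol in electronic energy between the separate, relaxed molecules of the two sides at B3LYP-D3(BJ)/def2-SVP in the gas phase. Next in the row comes a reaction energy of 8.5 kcal/mol in electronic energy between the separate, relaxed molecules of the two sides at B3LYP-D3(BJ)/6-31G(d)//B3LYP-D3(BJ)/def2-SVP in the gas phase. After it stands a reaction energy of 10.6 kcal/mol in electronic energy between the separate, relaxed molecules of the two sides at M06-2X/6-31G(d)//B3LYP-D3(BJ)/def2-SVP in the gas phase. Then comes a reaction energy of 10.6 kcal/mol in electronic energy between the separate, relaxed molecules of the two sides at PBE0-D3(BJ)/def2-SVP//B3LYP-D3(BJ)/def2-SVP in the gas phase. The row goes on with a reaction energy of 10.3 kcal/mol in electronic energy between the separate, relaxed molecules of the two sides at PBE0-D3(BJ)/def2-TZVP//B3LYP-D3(BJ)/def2-SVP in the gas phase. It closes with a reaction energy of 12.1 kcal/mol in electronic energy between the separate, relaxed molecules of the two sides at ωB97X-D/6-311+G(d,p)//B3LYP-D3(BJ)/def2-SVP in the gas phase.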